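`FC(F)(F)/[C:7](=[CH:1]/[CH:6]=[CH2:5])[CH:9]=[CH2:8]>>FC(F)(F)[C:7]1=[CH:9][CH2:8][CH2:5][CH:6]=[CH:1]1`

`N#C/[C:7](=[CH:1]/[CH:6]=[CH2:5])[CH:9]=[CH2:8]>>N#C[C:7]1=[CH:9][CH2:8][CH2:5][CH:6]=[CH:1]1`

The pair shown is made of two reactions of a single class: from left to right as drawn, a 6 pi electrocyclic ring closure each time.

Same in both reactions, the trifluoromethyl member and the cyano member: the left-hand side is an open chain of six carbons, running C5, C6, C1, C7, C9, C8, with three double bonds, at C5-C6, C1-C7 and C9-C8. The right-hand side of each is one six-membered carbon ring with two double bonds.

Note the chain ends: C5 and C8 are unbonded on the left. On the right, C5-C8 is a new bond, and it closes the ring. No connection between atoms is gone. The other changes are in the double bonds: C5-C6 drops to a single bond, C1-C7 drops to a single bond, and C9-C8 drops to a single bond, while C6-C1 rises to a double bond and C7-C9 rises to a double bond.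

The one changed group: the trifluoromethyl member has a trifluoromethyl group on C7, the cyano member a cyano group on C7, on each side of the arrow. The group therefore sits directly on an atom whose bonds change. Counted along the ring, C7 is two bonds from C8 and three bonds from C5, the two atoms of the new bond.

For both members the reaction energy is taken between the reactant and the product, each at its lowest located minimum, right-hand side less left-hand side; lower means further towards the negative; at 1.0 kcal/mol or less apart, two reaction energies are too close to call; the four numbers rest on the structures optimised in the gas phase; the four reaction energies are electronic energies, computed at B3LYP-D3(BJ)/def2-SVP.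

In the gas phase the trifluoromethyl member shows a reaction energy of -19.4 kcal/mol, the cyano member one of -17.4 kcal/mol; the trifluoromethyl member's reaction energy is the lower of the two, by 2.0 kcal/mol.

The trifluoromethyl member has a reaction energy of -18.8 kcal/mol in a conductor-like polarizable continuum model of acetonitrile, the cyano member one of -17.1 kcal/mol; the trifluoromethyl member's reaction energy is the lower of the two, by 1.7 kcal/mol.

The cyano member's reaction energy less the trifluoromethyl member's equals the energy of an exchange on paper, in which the cyano member's reaction runs forwards and the trifluoromethyl member's backwards.

On going from the gas phase to the conductor-like model of acetonitrile the reaction energy of the trifluoromethyl member shifts by +0.6 kcal/mol, the one of the cyano member by +0.3 kcal/mol; the difference was +2.0 kcal/mol and becomes +1.7 kcal/mol: a change of 0.3 kcal/mol.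

From 88 reactions of this class 108 pairs were formed and counted: a pair's difference changes by a median of 0.2 kcal/mol, against 0.4 kcal/mol for a reaction energy alone, both as sizes; in eight pairs out of ten the change is 0.6 kcal/mol or less; 81 pairs can be ranked in the gas phase, and in the conductor-like model of acetonitrile the ranking is unchanged in 73, reversed in none and lost, as too close, in 8; this pair is part of that count.

For one more pair from the class, take the difference as it stands in the gas phase and use that value in the conductor-like model of acetonitrile: eight pairs out of ten stay within 0.6 kcal/mol; of the 81 ranked pairs the ranking survives in 73; the 0.2 kcal/mol of a difference compares with 0.4 kcal/mol for a reaction energy on its own: at least double; what is measured is the change of medium, not the error of the continuum model.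

The rule, applied to this pair, misses by 0.3 kcal/mol, within the 0.6 kcal/mol allowed; in the gas phase as in the conductor-like model of acetonitrile, the lower reaction energy belongs to the trifluoromethyl member.

How often such an estimate holds was counted on some computed cases of the class; for further cases it may hold less often.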